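`C=C(C)/[CH:9]=[N:6]/[C:4](=C)[O:1]O`

Study note on the oxygen shift across N6. Read the drawn groups before anything else. C4 carries a methylene end and the hydroperoxy group, bonded through O1, and it is joined to N6 by a single bond. C9 carries one hydrogen and an isopropenyl group, and it is joined to N6 by a double bond. The reaction as drawn: `C=C(C)/[CH:9]=[N:6]/[C:4](=C)[O:1]O>>C=C(C)[CH:9]([N:6]=[C:4]=C)[O:1]O`.

So O1 moves from C4 to C9, with N6 between them. C9-O1 forms and C4-O1 breaks. C9-N6 drops to a single bond and C4-N6 rises to a double bond. The methylene end stays on C4, and C9 ends up saturated. C4, N6, C9 and O1 make up the ring of four atoms at the transition state.

From the structures alone, the forecaster judged a concerted shift through that ring to be orbitally unfavourable. It reasoned that the path would borrow heterolytic character. The forecaster expected the hydroperoxy oxygen to be a reasonable leaving group. Loss of O1 from C4 would leave a cation delocalised over C4, N6 and C9 and on into the isopropenyl group. That stabilisation should make the departure of O1 from C4 the natural first event, and O1 should then swing over to C9. The forecaster pictured a stretched, charge-separated region before the new bond closes. That region should give two stages through a single transition state. The product should be less conjugated than the reactant, so the step should be somewhat uphill. The transition state should then be late, with C4-O1 largely broken and C9-O1 still forming. The forecaster inferred a barrier height from that ionic character and the ring of four.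

For these notes, barriers are counted from the minimum at the reactant end of the path; unless something else is named they are given in electronic energy, in the gas phase, at B3LYP-D3(BJ)/def2-SVP. Likewise, the bond orders are of Wiberg's kind, in the IAO basis and the charges are IAO charges.

The atom to watch along the path is O1, with its contacts to C4 and C9. 2% into the stretch of the path in which the bonds change, the electronic energy at B3LYP-D3(BJ)/def2-SVP in the gas phase stands at 34.8 kcal/mol above the minimum at the reactant end of the path; C9-O1 is 2.24 Å long (bond order 0.06), C4-O1 is 1.43 Å long (0.94).

Where does the transition state lie? The transition state comes at 53% of the stretch of the path in which the bonds change. The calculation assigns that saddle point a barrier in electronic energy above the minimum at the reactant end of the path at B3LYP-D3(BJ)/def2-SVP in the gas phase that comes to 56.6 kcal/mol. Right beside it stands a barrier in electronic energy above the minimum at the reactant end of the path at ωB97M-V/def2-TZVP//B3LYP-D3(BJ)/def2-SVP in the gas phase that comes to 56.0 kcal/mol. The blind forecast of 36.0 kcal/mol for the barrier in electronic energy above the minimum at the reactant end of the path at B3LYP-D3(BJ)/def2-SVP in the gas phase came out 20.6 kcal/mol too low. Its place on the path next: the blind forecast that the transition state would be late does not hold: judged by how far the bond changes have come, the transition state is central.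

How do C4-O1 and C9-O1 run against each other along the path? C4-O1 reaches half of its change at 49% of the stretch of the path in which the bonds change; C9-O1 reaches half of its change at 53% of that stretch. The blind forecast that C4-O1 would change before C9-O1 along the path stays open: the calculation does not settle it. On the shape of the path, the forecast that the path would run in two stages does not hold: the path has a single stage.

Look again at O1 and its contacts to C4 and C9. 99% into the stretch of the path in which the bonds change, the electronic energy at B3LYP-D3(BJ)/def2-SVP in the gas phase stands at 33.2 kcal/mol above the minimum at the reactant end of the path; C9-O1 is 1.51 Å long (bond order 0.87), C4-O1 is 2.28 Å long (0.04). At 99% of that stretch the path is not yet at its end: the energy there lies 20.5 kcal/mol above the minimum at the product end of the path. The step has a reaction energy in electronic energy between the minima at the two ends of the path at B3LYP-D3(BJ)/def2-SVP in the gas phase that comes to 12.7 kcal/mol.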